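The reaction as drawn is `CC(C)(C)[N+:4](=[CH2:7])[O-:9].C[CH:1]=[CH2:3]>>CC(C)(C)[N:4]1[CH2:7][CH2:3][C@@H:1](C)[O:9]1`. The dipole `[CH2:7]=[N+:4]([O-:9])C(C)(C)C` has a tert-butyl group on N4, with the methylene carbon C7 and the oxygen O9 bonded to that same nitrogen. The alkene `[CH2:3]=[CH:1]C` has a methylene end at C3 and a methyl group on C1. C7-C3 forms and O9-C1 forms, and a ring of five atoms closes. The second member starts from the same dipole and the alkene `[CH2:3]=[CH:1]C(F)(F)C(F)(F)F`, where a pentafluoroethyl group stands on C1 in place of the methyl group. The one change sits on C1, an atom that gains a bond.

What should this change do to the barrier? The forecaster reasoned that the filled orbital of the dipole and the empty orbital of the alkene would govern the reaction. It expected the methyl group to raise the alkene orbitals slightly. The pentafluoroethyl group should lower both alkene orbitals by induction and bring the empty one closer to the filled orbital of the dipole. The forecaster expected a lower barrier for the fluorinated alkene. It thought the oxygen on the substituted carbon would capture only part of that benefit. Repulsion between fluorines and the approaching oxygen should trim the advantage further. The forecaster concluded that the pentafluoroethyl member would have the lower barrier. It guessed a definite size for the gap between the two.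

Here the level is ωB97M-V/def2-TZVP//B3LYP-D3(BJ)/def2-SVP in the gas phase, energies are told in electronic energy and a barrier is measured from the separated molecules, save where something else is named. On the direction of the effect, the blind forecast that the pentafluoroethyl member would have the lower barrier holds: the barrier in electronic energy above the separated molecules at ωB97M-V/def2-TZVP//B3LYP-D3(BJ)/def2-SVP in the gas phase for the pentafluoroethyl member, 10.5 kcal/mol, is lower than that for the methyl member, 11.9 kcal/mol. The blind forecast of 2.0 kcal/mol for the gap by which the pentafluoroethyl member would lie below the other, both barriers taken in electronic energy above the separated molecules at ωB97M-V/def2-TZVP//B3LYP-D3(BJ)/def2-SVP in the gas phase, came out 0.6 kcal/mol too large, which counts as a hit.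

What does the calculation give for the change itself? The barrier in electronic energy above the separated molecules at ωB97M-V/def2-TZVP//B3LYP-D3(BJ)/def2-SVP in the gas phase of the pentafluoroethyl member lies 1.4 kcal/mol below that of the methyl member.

What happens at the bonds themselves? C1 carries the group, and the bond it gains is O9-C1. The methyl member shows C7-C3 at 2.13 Å and O9-C1 at 2.16 Å at the transition state of the methyl member, and the pentafluoroethyl member shows C7-C3 at 2.08 Å and O9-C1 at 2.17 Å at the transition state of the pentafluoroethyl member. By bond order is meant the Wiberg bond order in the IAO basis, by charge the IAO charge, at B3LYP-D3(BJ)/def2-SVP. The two members are about the same in the O9-C1 distance and the charge on C7, all at the transition state. C3 is the neighbour of C1, and the new bond there is C7-C3. C7-C3 at the transition state of the pentafluoroethyl member, 2.08 Å, is shorter than that bond at the transition state of the methyl member, 2.13 Å.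

Which charges do the reacting atoms carry? At C1, the carbon that bears the group, the charge on C1 at the transition state of the methyl member, -0.05 e, is more positive than that at the transition state of the pentafluoroethyl member, -0.14 e. Its neighbour shows -0.32 e on C3 at the transition state of the methyl member and -0.30 e on C3 at the transition state of the pentafluoroethyl member. At the oxygen of the dipole, the charge on O9 at the transition state of the methyl member, -0.46 e, is more negative than that at the transition state of the pentafluoroethyl member, -0.43 e.

Where along the path do the two saddle points sit? The transition state is early in both members.

Where does the step end? The reaction energy in electronic energy between the separate, relaxed molecules of the two sides at ωB97M-V/def2-TZVP//B3LYP-D3(BJ)/def2-SVP in the gas phase for the methyl member, -35.9 kcal/mol, and that for the pentafluoroethyl member, -35.8 kcal/mol, are about the same.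

And the barriers at the level of the geometries? The barrier in electronic energy above the separated molecules at B3LYP-D3(BJ)/def2-SVP in the gas phase for the methyl member, 6.9 kcal/mol, is higher than that for the pentafluoroethyl member, 4.3 kcal/mol.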